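`Fc1ccc([C:9]#[N+:7][O-:3])cc1.CS[C:1]#[CH:2]`

Which atoms do the new bonds C9-C2 and O3-C1 join in `Fc1ccc([C:9]#[N+:7][O-:3])cc1.CS[C:1]#[CH:2]>>CS[c:1]1[o:3][n:7][c:9](-c2ccc(F)cc2)[cH:2]1`, and where does the computed barrier of this step stand in its class?

As drawn, from left to right, this step is a 1,3-dipolar cycloaddition of a nitrile oxide to an alkyne.

C9-C2 joins the nitrile carbon to the terminal carbon of the alkyne, and O3-C1 joins the oxide oxygen to the alkyne carbon that bears sulfur. No bond is drawn as broken. In the nitrile oxide, C9 is triply bonded to N7, which has a formal positive charge, and N7 is singly bonded to O3, which has a formal negative charge. A para-fluorophenyl ring is attached to C9. The alkyne, methyl ethynyl sulfide, has its triple bond between C2 and C1; C2 carries one hydrogen, and C1 carries the sulfur of a methylthio group. In the product, C1, O3, N7, C9 and C2 make up a five-membered isoxazole ring, and neither formal charge is drawn. The triple bonds C2-C1 and C9-N7 of the reactants are drawn there as bonds of that ring.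

The geometries are those optimised in the gas phase, and a solvent model enters by single-point energies on them; the level is B3LYP-D3(BJ)/def2-SVP throughout, and the kind of energy is electronic; a barrier is counted from the separated molecules. For this step a barrier of 8.6 kcal/mol in the gas phase stands beside one of 10.0 kcal/mol in a conductor-like polarizable continuum model of toluene; that makes a shift of +1.4 kcal/mol. Taking the 285 counted steps of the class together, the barrier shifts by a median of +1.1 kcal/mol, in eight of ten steps by +0.6 kcal/mol to +1.6 kcal/mol; this step is one of the counted; it lies within that span. Where a further step of this class comes in, the class's rule gives that step's barrier in the conductor-like model of toluene as the one in the gas phase plus 1.1 kcal/mol, the margin being 0.5 kcal/mol (so far does the span reach from its median); the margin tells how well the one medium's barrier can stand in for the other's, nothing on the continuum model's accuracy. This step's barrier by the rule is 8.6 kcal/mol plus 1.1 kcal/mol, which is 9.7 kcal/mol, and the calculation in the conductor-like model of toluene has 10.0 kcal/mol, a distance of 0.3 kcal/mol, inside the margin; had nothing been added, 1.4 kcal/mol would lie between the two.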